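In `C/C=[C:7](\O)[NH:5]C`, C7 bears a hydroxy group and the nitrogen N5, and a double bond joins it to a carbon that carries a methyl group. N5 bears a methyl group and a hydrogen. The partner `[C-:9]#[O+:2]` is carbon monoxide: C9 has the formal negative charge, O2 the formal positive charge, and a triple bond links the two. The step as drawn is `[C-:9]#[O+:2].C/C=[C:7](\O)[NH:5]C>>C/C=[C:7](\O)[C:9](=[O:2])[NH:5]C`. Read from left to right, C9 enters the link between C7 and N5: C9-C7 forms, N5-C9 forms and N5-C7 breaks. So two bonds form and one breaks, and all three join the same three atoms, C7, N5 and C9. C9-O2 is drawn as a triple bond on the left and as a double bond on the right. The hydroxy group stays on C7, the carbon with the methyl group stays doubly bonded to C7, and the methyl group and the hydrogen stay on N5. On the right, C9 carries O2 and stands between C7 and N5 in an open chain.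

What follows is electronic energy at B3LYP-D3(BJ)/def2-SVP in the gas phase wherever nothing else is named, with each barrier counted from the complex of the two partners. Bond orders are Wiberg bond orders in the IAO basis. Attention goes to C9, C7 and N5: at 25% of the stretch of the path in which the bonds change the electronic energy at B3LYP-D3(BJ)/def2-SVP in the gas phase is 34.2 kcal/mol above the complex of the two partners, with C9-C7 at 2.01 Å (bond order 0.18), N5-C9 at 2.00 Å (0.29), N5-C7 at 1.47 Å (0.94). Where does the transition state lie? The transition state lies at 62% of the stretch of the path in which the bonds change. For the passage of C9 into the link between C7 and N5, the calculation gives a barrier in electronic energy above the complex of the two partners at B3LYP-D3(BJ)/def2-SVP in the gas phase that comes to 68.1 kcal/mol. Beside it, for the same passage of C9, stands a barrier in electronic energy above the complex of the two partners at ωB97M-V/def2-TZVP//B3LYP-D3(BJ)/def2-SVP in the gas phase that comes to 78.3 kcal/mol. How far have the forming and breaking bonds come at that saddle point? The three forming and breaking bonds have made 63% of their change in bond order at the transition state, on average: by that measure (under 40% early, over 60% late) it is late; where it lies on the way, in per cent of the stretch, is another measure. At the saddle point, which has come further, C9-C7 or N5-C7? At the transition state, N5-C7 is less advanced than C9-C7. The path has a single stage. Do the bonds change together or one after the other? Along the path C9-C7 changes before N5-C7. Bond by bond, C9-C7 reaches half of its change at 43% of the stretch of the path in which the bonds change; N5-C9 reaches half of its change at 51% of that stretch; N5-C7 reaches half of its change at 65% of that stretch. The bond to look at next is N5-C7: at 74% of the stretch of the path in which the bonds change the electronic energy at B3LYP-D3(BJ)/def2-SVP in the gas phase is 63.0 kcal/mol above the complex of the two partners, with C9-C7 at 1.54 Å (bond order 0.86), N5-C9 at 1.49 Å (0.94), N5-C7 at 1.84 Å (0.35). The point at 74% of that stretch is not the path's end: its energy stands 82.0 kcal/mol above the minimum at the product end of the path. The step has a reaction energy in electronic energy between the minima at the two ends of the path at B3LYP-D3(BJ)/def2-SVP in the gas phase that comes to -19.0 kcal/mol.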